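On the left of the step, `C[N-:8][N+:5]#[C:1]C(F)(F)F` carries a methyl group on N8 and a trifluoromethyl group on C1, with N5 between these two atoms; N8 is drawn with a negative formal charge and N5 with a positive one. Its partner `N#CC[CH:7]=[CH2:9]` has its double bond between C7 and C9: C7 bears one hydrogen and a cyanomethyl group, and C9 is a methylene end. On the right stands `C[N:8]1[N:5]=[C:1](C(F)(F)F)[C@H:7](CC#N)[CH2:9]1`. The step drawn here, read from left to right, is a 1,3-dipolar cycloaddition of a nitrile imine to an alkene.

Two bonds form. C1-C7 links the two carbons that bear the trifluoromethyl and cyanomethyl groups, and N8-C9 links the methylated nitrogen to the methylene end. The atoms N8, N5, C1, C7 and C9 make up a ring of five atoms in the product. C7-C9 drops to a single bond. C1-N5, drawn as a triple bond on the left, is drawn as a double bond on the right. No bond of the drawing breaks outright, every atom of both reactants stands in the product, and the product carries no formal charges. C7 is a stereocentre in the product, drawn as a single enantiomer, with hydrogen, the cyanomethyl group, C1 and C9 as its four substituents.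

Electronic energies in the gas phase are used throughout; both levels are run on one set of geometries, from B3LYP-D3(BJ)/def2-SVP; each reaction energy is taken between the separate, relaxed molecules of the two sides. For this step the calculation gives a reaction energy of -71.0 kcal/mol at M06-2X/def2-TZVP and of -74.2 kcal/mol at ωB97M-V/def2-TZVP: the reaction energy shifts by -3.2 kcal/mol. For this class (323 counted steps), the shift has its median at -3.4 kcal/mol; -4.1 kcal/mol to -2.9 kcal/mol holds eight of ten; this step is among those counted and lies inside that span. For a further step in this class, its reaction energy at M06-2X/def2-TZVP less 3.4 kcal/mol stands for the one at ωB97M-V/def2-TZVP, usually to within 0.7 kcal/mol, as far as that span reaches from the median; the margin is on the shift between the two levels alone, not on how accurate either level is. Applied to this step, the rule turns -71.0 kcal/mol into -74.4 kcal/mol (less 3.4 kcal/mol), where ωB97M-V/def2-TZVP gives -74.2 kcal/mol, 0.2 kcal/mol away, inside the margin.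

How often such an estimate holds was counted on some computed cases of the class; for further cases it may hold less often.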